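On seeing the structures, the forecaster thought at once of a methyl group handed over inside one molecule. Look at what it had before it: the reactant `C/[N:9]=[C:8](\O)[O:4][NH:1][CH3:2]` and the product `C[N:9](/[C:8](O)=[O+:4]\[NH-:1])[CH3:2]`. You can read the change off the drawings. The methyl carbon C2 is bonded to N1 in the reactant and to N9 in the product. C2-N1 breaks and C2-N9 forms. Between N1 and N9 lie O4 and C8, and with C2 these reacting atoms make a ring of five atoms at the transition state. In the product as drawn, O4 bears a formal positive charge and N1 a formal negative one.

How did the reasoning go from there? The forecaster pictured the methyl carbon caught between two nitrogens, with both partial bonds expected to be long and weak. It reasoned that the small ring would keep the angle at C2 away from a straight line, and that the overlap should be poor for that reason. The forecaster argued that the separated charges of the product would find nothing to stabilise them in the absence of a solvent. To the forecaster, the nucleophilic nitrogen N9 and the oxygen next to N1 could ease the transfer only somewhat. The barrier was therefore expected to be very high for a single step. What about the place of the saddle point? The forecaster judged that the product would be costly to reach, so the transition state should be late. It reasoned that the breaking bond should be strongly stretched, and that the forming bond should already be the shorter of the two.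

Now you can turn to the calculation, beginning with the geometry. Where does the methyl carbon stand with respect to its new partner? The optimised saddle point has C2-N9 at 1.95 Å at the transition state. The forecast of 1.98 Å for C2-N9 is 0.03 Å longer than the calculated value and counts as a hit. And the old partner? The same structure shows C2-N1 at 2.23 Å, against C2-N1 at 1.46 Å at the reactant end of the path. On this distance, the blind forecast of 2.05 Å for C2-N1 at the transition state is 0.18 Å shorter than the calculated value.

Next you want the height of the climb, and for that you need a convention. Here the level is M06-2X/def2-TZVP//B3LYP-D3(BJ)/def2-SVP in the gas phase and the energies are given in electronic energy, unless something else is named; a barrier is counted from the minimum at the reactant end of the path. Does the choice of functional matter on the same geometries? You can see two other answers beside it: the calculation finds a 79.7 kcal/mol barrier in electronic energy above the minimum at the reactant end of the path at B3LYP-D3(BJ)/def2-SVP in the gas phase. A further functional yields an 83.1 kcal/mol barrier in electronic energy above the minimum at the reactant end of the path at ωB97M-V/def2-TZVP//B3LYP-D3(BJ)/def2-SVP in the gas phase. Under the convention just named, the step has an 84.8 kcal/mol barrier in electronic energy above the minimum at the reactant end of the path at M06-2X/def2-TZVP//B3LYP-D3(BJ)/def2-SVP in the gas phase. The blind forecast of 62.0 kcal/mol for the barrier in electronic energy above the minimum at the reactant end of the path at M06-2X/def2-TZVP//B3LYP-D3(BJ)/def2-SVP in the gas phase lies 22.8 kcal/mol under the calculated value.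

The remaining question is how far the two bonds have come when the molecule reaches the top. One word on the measures: the charges are IAO charges and the bond orders are of Wiberg's kind, in the IAO basis, at B3LYP-D3(BJ)/def2-SVP. For the new bond, C2-N9 has covered 50% of the way to its product bond order at the transition state. For the old one, C2-N1 has covered 58% of the way to its product bond order. If you ask for a single figure, on average the two forming and breaking bonds stand at 54% of their change in bond order. As for the place of the saddle point on the path, the blind forecast that the transition state would be late does not hold: the saddle point is central.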